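Bonds to make and break in `C[C:2](=[C:1]=O)[CH:3](N)O>>C[CH:2]1[C:1](=O)[C:3]1(N)O`: C2-H3 and C3-C1 are the new ones, and C3-H3 is lost. The steps classed with this one are steps that start from one molecule, taken from a public data set and computed anew; they share one pattern of bonds with it: a carbon-carbon bond forms, a carbon-hydrogen bond forms, a carbon-hydrogen bond breaks and a carbon-carbon double bond becomes a single bond. Membership goes by the changing bonds and by which of them share an atom, not by what else the molecule bears; the largest member has 9 non-hydrogen atoms.

The reactant is an open-chain, neutral ketene with no formal charges as drawn. C1 is the central ketene carbon: it bears its oxygen through one double bond and C2 through another, and nothing else. C2, the other ketene carbon, carries a methyl group and is bonded to C3. C3 is a saturated carbon bearing an amino group, a hydroxy group and the hydrogen H3, so all the substituents with a heteroatom on the chain sit on that one carbon. The hydrogen changes carbon here, passing from C3 to its neighbour C2, while C3 takes up C1 as a new partner. C2-C1 drops to a single bond. At the saddle point the reacting atoms form a ring of four atoms. The product is a cyclopropanone, with a new three-membered ring of C1, C2 and C3. C1 is now the ring's carbonyl carbon, C2 bears the methyl group and the former H3, and C3 bears the amino and hydroxy groups and no hydrogen.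

Geometries from B3LYP-D3(BJ)/def2-SVP; on them electronic energies in the gas phase, barriers from the minimum at the reactant end of the path. -3.0 kcal/mol: by so much this step's barrier moves from M06-2X/def2-TZVP, 80.0 kcal/mol, to ωB97M-V/def2-TZVP, 77.0 kcal/mol. Over 53 steps of the class, computed alike, that change has a median of -0.5 kcal/mol; its middle eight tenths run from -2.0 kcal/mol to +0.8 kcal/mol: this step lies under the lower end of that span. A small median move, -0.5 kcal/mol: the allowance is what to mind; what carries over to a next step computed alike is the barrier at M06-2X/def2-TZVP plus the class's median, with an allowance of 1.5 kcal/mol, as an estimate of the barrier at ωB97M-V/def2-TZVP: eight of ten or more of the counted steps lay inside. With nothing added this step's barriers at M06-2X/def2-TZVP and at ωB97M-V/def2-TZVP lie 3.0 kcal/mol apart; adding the median gives 79.5 kcal/mol and leaves 2.5 kcal/mol: outside the allowance. The 53 steps counted include this step.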